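`C[C:7]1(C)[O:6][CH:9]=[C:5]1C(F)F`

O6-C7, O6-C9, C5-C7 and C9-C5 are the bonds to watch in `C[C:7]1(C)[O:6][CH:9]=[C:5]1C(F)F>>C[C:7](C)=[C:5](C(F)F)[CH:9]=[O:6]`. Reading the drawing, O6-C7 breaks, and no new pair of atoms is joined. The rest is a shift among the same atoms: O6-C9 rises to a double bond, C5-C7 rises to a double bond, and C9-C5 drops to a single bond. As drawn, from left to right, this step is a four-electron ring opening of a 2H-oxete.

What sits on the reacting atoms? The ring holds four atoms: O6, C7, C5 and C9. C7 carries two methyl groups, C5 carries the difluoromethyl group, and C9 carries one hydrogen. The drawing stops there, and the open questions have to be taken one at a time. How far has O6-C7 stretched at the transition state? Have the other three bonds moved with it? Does O6 take up charge? What does the opening cost?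

Is there a genuine saddle point to examine at all? The structure located for it has a single imaginary frequency of 456i cm-1. For the breaking bond, the calculation has O6-C7 at 1.50 Å at the reactant end of the path, and O6-C7 at 2.10 Å at the transition state. A length alone leaves open how much bonding is left. For that measure, bond orders are Wiberg bond orders in the IAO basis and charges are IAO charges, at B3LYP-D3(BJ)/def2-SVP. O6-C7 has covered 60% of the way to its product bond order at the transition state, with an O6-C7 bond order of 0.40.

And the other three bonds, have they moved by this point? The same structure shows an O6-C9 bond order of 1.43, a C5-C7 bond order of 1.14 and a C9-C5 bond order of 1.45. Where does this structure lie between reactant and product? The transition state is central. Do the changes run through a single stretch of the path, or do they break into parts? Along the path the bonds change in one stage.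

Does the oxygen take up charge as the bond stretches? The calculation places O6 with a charge of -0.37 e at the reactant end of the path, against O6 with a charge of -0.46 e at the transition state. Its partner across the breaking bond has C7 with a charge of 0.26 e at the reactant end of the path, against C7 with a charge of 0.29 e at the transition state.

That leaves the cost, and energies need their terms stated. Here, energies are given in free energy (low modes after Grimme, 1 M) at ωB97M-V/def2-TZVP//B3LYP-D3(BJ)/def2-SVP in the gas phase and a barrier is counted from the reactant at its lowest located minimum, unless something else is named. For the climb to the transition state, the computed result is a barrier of 24.2 kcal/mol above the reactant at its lowest located minimum, in free energy (low modes after Grimme, 1 M) at ωB97M-V/def2-TZVP//B3LYP-D3(BJ)/def2-SVP in the gas phase. Where does the step end? For the open-chain product, the calculation arrives at a reaction energy of -20.2 kcal/mol between the reactant and the product, each at its lowest located minimum, in free energy (low modes after Grimme, 1 M) at ωB97M-V/def2-TZVP//B3LYP-D3(BJ)/def2-SVP in the gas phase.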